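How far does the barrier of this boron step depend on the calculation behind it?

Let us begin with the groups at the reacting atoms, as the reaction draws them: a dimethylboryl group on a methylene carbon, and next to that carbon a ketone that carries a pentafluorophenyl ring, `C[B:4](C)[CH2:1][C:9](c1c(F)c(F)c(F)c(F)c1F)=[O:8]>>C[B:4](C)[O:8][C:9](c1c(F)c(F)c(F)c(F)c1F)=[CH2:1]`.

As drawn, from left to right, this step is a 1,3-shift of boron from carbon to oxygen in an alpha-boryl ketone.

Take the reactant atom by atom. B4 has three bonds, all to carbon: two go to its methyl groups and the third goes to C1. C1 is the methylene carbon, with two hydrogens, and it links B4 to C9. C9 is the carbonyl carbon: it bears C1, the ring and a double bond to O8. O8 is bonded to C9 alone, and it stands two bonds away from C1 and three bonds away from B4. Five of the six ring carbons bear fluorine, and the sixth is the one bonded to C9. Neither structure carries a formal charge.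

Four bonds change among these four atoms. B4-O8 forms and B4-C1 breaks. C1-C9 rises to a double bond, and C9-O8 drops to a single bond. The hydrogens on C1, the methyl groups on B4 and the ring on C9 stay where they are. What is new in the product is the B4-O8 bond and the C1-C9 double bond: boron bears O8 and its two methyl groups, O8 links boron to C9, C1 is a terminal methylene, and C9 bears O8 and the fluorinated ring.

Barriers from the reactant at its lowest located minimum, in electronic energy, in the gas phase, on geometries optimised at B3LYP-D3(BJ)/def2-SVP.

+0.3 kcal/mol: by so much this step's barrier moves from M06-2X/def2-TZVP, 11.2 kcal/mol, to ωB97M-V/def2-TZVP, 11.5 kcal/mol.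

The class's own record, 50 steps computed alike: a median move of +0.5 kcal/mol, eight of ten from +0.1 kcal/mol to +1.0 kcal/mol: this step lies inside that span.

A small median move, +0.5 kcal/mol: what counts on a next step of this class computed alike is the allowance, 0.5 kcal/mol around the barrier at M06-2X/def2-TZVP with the median added: it held in eight of ten or more of these steps.

For this step too the sum came within the allowance: 11.7 kcal/mol, 0.2 kcal/mol from its barrier at ωB97M-V/def2-TZVP; with nothing added the two barriers lie 0.3 kcal/mol apart; this step is one of the 50 steps counted.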